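The bonds to make and break can be read straight off this drawing, `O=C1CC[N+:3](=[CH2:7])[N-:8]1.C[C:4]#[C:5]c1ccc(Cl)cc1>>C[C:4]1=[C:5](c2ccc(Cl)cc2)[N:8]2C(=O)CC[N:3]2[CH2:7]1`: C7-C4 forms, N8-C5 forms, C7-N3 drops to a single bond, and C4-C5 drops to a double bond. One molecule is a five-membered ring carrying a carbonyl group. Going round it from N3, there are two methylene groups, then the carbonyl carbon, then N8, which is bonded back to N3. N3 carries the formal positive charge and, outside the ring, a methylene end, C7, which has two hydrogens and no other group. N8 carries the formal negative charge and has the carbonyl carbon right next to it. The other molecule is an internal alkyne, with no hydrogen on either alkyne carbon. C4 bears a methyl group. C5 bears a phenyl ring with chlorine in the para position. The product carries a new five-membered ring. Its atoms are N3, C7, C4, C5 and N8. In that ring C7 is now a methylene group, and C4 and C5 are the two carbons of the ring double bond. N3 and N8 belong to both rings, and each is now neutral, with three single bonds.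

The numbers of 30 reactions of our own computing, each, as drawn, a 1,3-dipolar cycloaddition of an azomethine imine to an alkyne, stand together on a card (a summary in numbers, counted over reactions of one class) of this reaction's class; all of them pair an azomethine imine with ethyne or a disubstituted alkyne. The setting: electronic energy, ωB97M-V/def2-TZVP//B3LYP-D3(BJ)/def2-SVP, the gas phase; a barrier is measured from the separated molecules. With 11.4 kcal/mol as their median, eight of ten of the card's barriers fall between 8.5 kcal/mol and 13.8 kcal/mol. The card's test on itself: each member is left out in turn and given the median of the others; the mean absolute error is 1.9 kcal/mol, and 53% of the estimates lie within two kcal/mol. The card's estimate for this reaction, made without it, comes to 11.3 kcal/mol. This reaction's own calculation finds a barrier of 11.5 kcal/mol. Against the card's middle eight tenths this barrier lies inside the span. By 0.2 kcal/mol the estimate is too low: a miss smaller than the card's mean error, 1.9 kcal/mol. At the saddle point, eight of ten of the card's reactions show C7-C4 at 2.11 Å to 2.28 Å; estimate 2.17 Å, calculation 2.11 Å; eight of ten of the card's reactions show N8-C5 at 2.30 Å to 2.55 Å; estimate 2.39 Å, calculation 2.49 Å.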